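Notes to self, straight off the drawing. In `O=C[C:6]#[N+:2][S-:1]`, C6 carries a formyl group and is triple-bonded to N2. N2 has the formal positive charge, and S1, at the end of the chain, has the formal negative charge. Neither N2 nor S1 carries a substituent. In `COC(=O)[C:5]#[C:7]c1ccccc1`, the triple bond runs between C5 and C7. C5 carries the methyl ester through its carbonyl carbon, and C7 carries a phenyl group directly. Each of the three reacting carbons therefore has one substituent: a formyl carbon on C6, an ester carbonyl carbon on C5 and a phenyl ring carbon on C7.

Now the step itself, `O=C[C:6]#[N+:2][S-:1].COC(=O)[C:5]#[C:7]c1ccccc1>>COC(=O)[c:5]1[c:6](C=O)[n:2][s:1][c:7]1-c1ccccc1`. Two new bonds form: C6-C5 forms, joining the formyl-bearing carbon to the ester-bearing carbon, and S1-C7 forms, joining the sulfur end to the phenyl-bearing carbon. C6-N2 and C5-C7, each triple in the reactants, drop to double bonds in a Kekulé drawing of the product.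

The product is `COC(=O)[c:5]1[c:6](C=O)[n:2][s:1][c:7]1-c1ccccc1`, an isothiazole. Its ring has five members, with sulfur and nitrogen side by side. Walking round it: S1, N2, C6 with the formyl group, C5 with the ester, C7 with the phenyl group, and back to S1. The formyl group ends up on the ring carbon bonded to N2, and the phenyl group on the ring carbon bonded to S1. The ester sits on the ring carbon between those two. All three groups come through as drawn in the reactants, and every ring carbon of the product bears a substituent.

This reaction's class has a card, which rests on 39 reactions of our own computing; each is, as drawn, a 1,3-dipolar cycloaddition of a nitrile sulfide to an alkyne, and has a path that joins its two ends; all of them pair a nitrile sulfide with an internal alkyne, and vary in the group on the nitrile sulfide's carbon and in the group on the beta carbon of the alkynoate. At ωB97M-V/def2-TZVP//B3LYP-D3(BJ)/def2-SVP in the gas phase, all energies are electronic; a barrier counts from the separated molecules. Eight of ten barriers of the card lie between 2.6 kcal/mol and 9.3 kcal/mol; the median is 5.6 kcal/mol. With each member left out in turn, the median of the others misses its barrier by 2.5 kcal/mol on the mean and comes within two kcal/mol for 44% of them. Made without this reaction, the estimate is 5.5 kcal/mol. Computed for this reaction itself, the barrier is 7.3 kcal/mol. Against the card's middle eight tenths this barrier lies inside the span. At 1.8 kcal/mol too low, the estimate's miss is smaller than the card's mean error of 2.5 kcal/mol. At the saddle point, for C6-C5 the card's middle eight tenths run from 2.30 Å to 2.51 Å, the card's estimate is 2.42 Å, the calculated length 2.27 Å; for S1-C7 the card's middle eight tenths run from 2.61 Å to 2.88 Å, the card's estimate is 2.70 Å, the calculated length 3.02 Å. Judged by how far the bond changes have come, the transition state is early.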